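Start with the groups on the reacting atoms in `C[N-:7][N+:6]#[C:9]C(F)(F)F.C[C:4](c1ccoc1)=[O:2]>>C[N:7]1[N:6]=[C:9](C(F)(F)F)[O:2][C@@:4]1(C)c1ccoc1`: one molecule has a methyl group on N7 and a trifluoromethyl group on C9, and the other has a methyl group and a furan ring on the carbonyl carbon C4. As drawn, from left to right, this step is a 1,3-dipolar cycloaddition of a nitrile imine to a carbonyl group.

The left-hand molecule `C[N-:7][N+:6]#[C:9]C(F)(F)F` is a chain running N7, N6, C9, drawn with formal charges: N7 carries the negative one, N6 the positive one, and a triple bond joins N6 to C9. The ketone `C[C:4](=[O:2])c1ccoc1` brings a carbon-oxygen double bond between C4 and O2. Its furan ring is attached through a carbon that has no bond to the ring oxygen.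

The product `C[N:7]1[N:6]=[C:9](C(F)(F)F)[O:2][C@@:4]1(C)c1ccoc1` is a single molecule, drawn with no formal charges and built on a new five-membered ring. Two bonds form. C9-O2 joins the end carbon of the chain to the ketone oxygen, and N7-C4 joins the methyl-bearing nitrogen to the old carbonyl carbon. O2-C4 drops to a single bond, and C9-N6 drops from a triple to a double bond. C4 is now a stereocentre, and the product is drawn as one configuration of it.

For both reaction energies the reactant side's energy is taken off the product side's: a difference between the separate, relaxed molecules of the two sides; a single level serves throughout, B3LYP-D3(BJ)/def2-SVP in the gas phase, for geometries and harmonic frequencies too; throughout this class two molecules become one; free energies are for ideal gases at 298.15 K, each species at 1 atm. In electronic energy the reaction energy is -48.0 kcal/mol, in free energy -28.2 kcal/mol: this step's correction comes to +19.8 kcal/mol. By itself the entropy term is +17.0 kcal/mol: of two molecules' translation and rotation only one molecule's is left in the product; the remaining +2.8 kcal/mol of the correction comes from zero-point energy and thermal enthalpy. Over all 22,021 computed steps in which two molecules become one, whatever their class, none larger than 28 non-hydrogen atoms, the corrections have their median at +18.1 kcal/mol; +16.1 kcal/mol to +19.7 kcal/mol holds four in five; without a class to go by, the estimate is the electronic reaction energy plus 18.1 kcal/mol, give or take 2.0 kcal/mol. That margin comes from the classes counted, most of them cycloadditions, and does not hold for every class: many steps that join two molecules add only about 15 kcal/mol. Among 67 counted steps of this class the median correction is +19.0 kcal/mol; +17.7 kcal/mol to +20.1 kcal/mol holds four in five; this step lies inside that range. The reaction energy in free energy of a further step of this class is estimated by its electronic reaction energy plus 19.0 kcal/mol, the margin being 1.3 kcal/mol (how far that range reaches from its median); neither margin says how accurate a reaction energy is at this level: each measures the spread of the correction. On this step, by the count of molecules alone, -48.0 kcal/mol plus 18.1 kcal/mol gives -29.9 kcal/mol, 1.7 kcal/mol from the computed -28.2 kcal/mol: inside the count's margin of 2.0 kcal/mol. Worked with the class's median, -48.0 kcal/mol plus 19.0 kcal/mol comes to -29.0 kcal/mol, 0.8 kcal/mol from the computed -28.2 kcal/mol, inside the class's margin of 1.3 kcal/mol; on this step the class's rule is the closer of the two.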